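The lactone: `COc1cccc([C:9]2=[CH:8][CH2:2][C:4](=O)[O:5][C@H:1]2C)c1`. It is a six-membered ring as drawn. C1 carries a methyl group and one hydrogen, and it is bonded to the ring oxygen O5. Its other ring neighbour is C9, which carries an aryl group with a methoxy substituent and is double-bonded to C8. C8 has one hydrogen and is joined to the methylene carbon C2. C2 is joined to the carbonyl carbon C4, and C4 is bonded to O5, which closes the ring.

The whole change is `COc1cccc([C:9]2=[CH:8][CH2:2][C:4](=O)[O:5][C@H:1]2C)c1>>COc1cccc(/[C:9]([CH:8]=[CH2:2])=[CH:1]/C)c1.O=[C:4]=[O:5]`. C2-C4 breaks and C1-O5 breaks, so C4 leaves with both of its oxygens as carbon dioxide. O5-C4 rises to a double bond. In the remaining four carbons, C2-C8 rises to a double bond, C9-C1 rises to a double bond, and C8-C9 drops to a single bond. That leaves a diene with the aryl group on C9 and the methyl on C1.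

Both paths make these same bond changes, so the fork lies in the geometry of the new C9-C1 double bond. The E-alkene path ends in `C=C/C(=C\C)c1cccc(OC)c1`, with the methyl trans to the aryl group and cis to the vinyl group. The Z-alkene path ends in `C=C/C(=C/C)c1cccc(OC)c1`, with the methyl cis to the aryl group and trans to the vinyl group.

What does the methyl meet on the way out? The forecaster pictured the hydrogen and the methyl on C1 sorted into an inside position toward the C2 methylene and an outside position next to the aryl group on C9. A methyl outside would sit nearly eclipsed with the aryl group, and that contact should grow as C1 flattens. A methyl inside would be pushed toward the hydrogens on C2, but the forecaster reasoned that this contact would be only partly developed at the transition state. The forecaster judged that the aryl group would be the larger neighbour. The forecaster expected that the E-alkene path would have the lower barrier, with the methyl kept away from the aryl group. Both costs should be of the same order, so the forecaster expected that the two barriers would lie close.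

What follows is electronic energy at ωB97M-V/def2-TZVP on geometries from B3LYP-D3(BJ)/def2-SVP in the gas phase wherever nothing else is named, with each barrier counted from the reactant at its lowest located minimum. On the order of the two barriers, the blind forecast that the E-alkene path would have the lower barrier does not hold: the barrier in electronic energy above the reactant at its lowest located minimum at ωB97M-V/def2-TZVP//B3LYP-D3(BJ)/def2-SVP in the gas phase on the E-alkene path, 50.5 kcal/mol, is higher than that on the Z-alkene path, 42.5 kcal/mol. The blind forecast of 1.5 kcal/mol for the gap by which the E-alkene path would lie below the other, both barriers taken in electronic energy above the reactant at its lowest located minimum at ωB97M-V/def2-TZVP//B3LYP-D3(BJ)/def2-SVP in the gas phase, came out 9.5 kcal/mol too large.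

Now the transition states, where by bond order is meant the Wiberg bond order in the IAO basis, at B3LYP-D3(BJ)/def2-SVP. Take the E-alkene path: the two breaking bonds stand at lengths of 1.80 Å for C2-C4 and 2.22 Å for C1-O5 at the E-alkene transition state, and at the E-alkene transition state, C1-O5 is further along than C2-C4. On the Z-alkene side the two bonds stand at lengths of 1.76 Å for C2-C4 and 2.22 Å for C1-O5 at the Z-alkene transition state, and at the Z-alkene transition state, C2-C4 is less advanced than C1-O5.

Setting the two barriers side by side, the barrier in electronic energy above the reactant at its lowest located minimum at ωB97M-V/def2-TZVP//B3LYP-D3(BJ)/def2-SVP in the gas phase of the Z-alkene path lies 8.0 kcal/mol below that of the E-alkene path. The Z-alkene path is favoured over the E-alkene path, of the paths computed.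

Where do the two transition states differ? C2-C4 at the E-alkene transition state, 1.80 Å, is longer than that bond at the Z-alkene transition state, 1.76 Å. The two paths are about the same in the C1-O5 distance, the share of its change in bond order that C2-C4 has made and the share of its change in bond order that C1-O5 has made, all at the transition state. As for position along the path, the transition state is central in both paths.

Now the two product sides, each a diene plus carbon dioxide: the reaction energy in electronic energy between the separate, relaxed molecules of the two sides at ωB97M-V/def2-TZVP//B3LYP-D3(BJ)/def2-SVP in the gas phase on the Z-alkene path, 3.9 kcal/mol, is lower than that on the E-alkene path, 5.5 kcal/mol. A second pair of numbers to keep beside these: the barrier in electronic energy above the reactant at its lowest located minimum at B3LYP-D3(BJ)/def2-SVP in the gas phase on the E-alkene path, 44.7 kcal/mol, is higher than that on the Z-alkene path, 37.2 kcal/mol.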